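The reaction is `N[C:5](=O)[C:7](=[O:6])/[C:9](O)=[CH:8]/N>>N[C:5](=O)[C@@H:8](N)[C:9](O)=[C:7]=[O:6]`. In the reactant, C5 carries an amino group and a carbonyl oxygen, so it is an amide carbon. It is bonded to C7, a ketone carbon that bears O6. The other neighbour of C7 is C9, which bears a hydroxyl group and is doubly bonded to C8, and C8 carries an amino group and one hydrogen. The four carbons thus make an open chain, with the amide group at one end and the amino-bearing C8 at the other. In the product, the amide carbon C5 stands on C8, which also keeps its amino group and its hydrogen and is bonded to C9. As drawn, C8 is now a stereocentre. C7 has lost its bond to C5 and is doubly bonded to both C9 and O6, which makes it the central carbon of a ketene, and C9 still bears its hydroxyl group. No hydrogen changes its place, and both sides hold the same atoms, so the step is an isomerisation. C5-C8 forms and C7-C5 breaks. C7-C9 rises to a double bond, and C9-C8 drops to a single bond. C7 and C8 are both bonded to C9, so C5 travels across C9. At the transition state, four of the five labelled atoms, C5, C7, C9 and C8, form a ring, and a bond that changes, C7-O6, lies outside it. How high is the barrier to this shift? Where on the path does the transition state lie, and in how many stages does the path run?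

What follows is electronic energy at B3LYP-D3(BJ)/def2-SVP in the gas phase wherever nothing else is named, with each barrier counted from the minimum at the reactant end of the path. By bond order is meant the Wiberg bond order in the IAO basis, by charge the IAO charge. The atoms to look at are C5 and its two carbon neighbours, C7 and C8. In the calculation, at 27% of the stretch of the path in which the bonds change the electronic energy at B3LYP-D3(BJ)/def2-SVP in the gas phase is 66.8 kcal/mol above the minimum at the reactant end of the path, with C5-C8 at 2.29 Å (bond order 0.07), C7-C5 at 1.76 Å (0.71). The next place to look is the saddle point of the path, with the same two bonds at C5 in view. Here, at 51% of that stretch the energy is 80.0 kcal/mol, with C5-C8 at 2.12 Å (bond order 0.33), C7-C5 at 2.03 Å (0.36). At 51% of that stretch the path is not yet at its end: the energy there lies 47.1 kcal/mol above the minimum at the product end of the path. The step has a reaction energy of 32.9 kcal/mol in electronic energy between the minima at the two ends of the path at B3LYP-D3(BJ)/def2-SVP in the gas phase. How high is the climb to the saddle point? The climb comes out as an 80.0 kcal/mol barrier in electronic energy above the minimum at the reactant end of the path at B3LYP-D3(BJ)/def2-SVP in the gas phase, set beside a 79.8 kcal/mol barrier in electronic energy above the minimum at the reactant end of the path at ωB97M-V/def2-TZVP//B3LYP-D3(BJ)/def2-SVP in the gas phase. Where does the transition state lie? As for its position, the transition state lies at 51% of the stretch of the path in which the bonds change, and judged by how far the bond changes have come, the transition state is central. The number of stages is the remaining question. The path runs in one stage. For the two bonds at C5, C7-C5 reaches half of its change at 45% of the stretch of the path in which the bonds change, and C5-C8 reaches half of its change at 60% of that stretch.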